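Let us read the board before we touch anything. In `Br[C:4]#[N+:6][O-:9]` a bromine sits on C4, C4 is triple-bonded to N6, and N6 carries O9, with a formal plus on nitrogen and a formal minus on oxygen. In `C[C:1](C)=[CH:2]c1cccnc1` the double bond runs between C1 and C2: C1 bears two methyl groups, and C2 bears one hydrogen and a pyridine ring. C4 and O9 are the two ends of the three-atom unit, and C1 and C2 are the two ends of the double bond. Two ends meet two ends, and there are two ways to pair them.

One pairing is `Br[C:4]#[N+:6][O-:9].C[C:1](C)=[CH:2]c1cccnc1>>C[C:1]1(C)[O:9][N:6]=[C:4](Br)[C@H:2]1c1cccnc1`. Here C4-C2 forms and O9-C1 forms: the carbon with the two methyl groups ends up on oxygen, and the carbon with the pyridine ring ends up on the carbon that holds the bromine. The other pairing is `Br[C:4]#[N+:6][O-:9].C[C:1](C)=[CH:2]c1cccnc1>>C[C:1]1(C)[C:4](Br)=[N:6][O:9][C@@H:2]1c1cccnc1`. Here C4-C1 forms and O9-C2 forms: the carbon with the two methyl groups ends up on the carbon that holds the bromine, and the carbon with the pyridine ring ends up on oxygen. In both, C1-C2 drops to a single bond, and C4-N6 is drawn triple on the left of the arrow and double on the right. Each product holds a five-membered ring with one oxygen and one nitrogen side by side.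

Three questions stand open. How far have the new bonds come at each transition state? How high is each barrier? And where do the two transition states differ?

We take the new bonds, and we take our yardstick along: the bond orders are of Wiberg's kind, in the IAO basis and the charges are IAO charges, at B3LYP-D3(BJ)/def2-SVP. We trace the pairing of C4 with C2 and of O9 with C1: C4-C2 has made 26% of its change in bond order at the transition state of the methyl-bearing carbon at oxygen path, and O9-C1 has made 19% of its change in bond order. Now the rival pairing: C4-C1 has made 27% of its change in bond order at the transition state of the methyl-bearing carbon at carbon path, and O9-C2 has made 19% of its change in bond order. Looking along each whole path, the transition state is early in both paths.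

Now we need heights. Unless something else is named, an energy here is an electronic energy at ωB97M-V/def2-TZVP on geometries from B3LYP-D3(BJ)/def2-SVP in the gas phase and a barrier is counted from the separated molecules. In the calculation, going from the methyl-bearing carbon at oxygen path to the methyl-bearing carbon at carbon path raises the barrier in electronic energy above the separated molecules at ωB97M-V/def2-TZVP//B3LYP-D3(BJ)/def2-SVP in the gas phase by 3.1 kcal/mol, from 9.7 kcal/mol to 12.8 kcal/mol. The methyl-bearing carbon at oxygen path is favoured over the methyl-bearing carbon at carbon path, of the paths computed. The two products come next: the reaction energy in electronic energy between the separate, relaxed molecules of the two sides at ωB97M-V/def2-TZVP//B3LYP-D3(BJ)/def2-SVP in the gas phase on the methyl-bearing carbon at oxygen path, -60.4 kcal/mol, is lower than that on the methyl-bearing carbon at carbon path, -57.9 kcal/mol.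

Where do the two transition states differ? We go atom by atom. C4 carries the bromine on both paths: the charge on C4 at the transition state of the methyl-bearing carbon at carbon path, -0.15 e, is more negative than that at the transition state of the methyl-bearing carbon at oxygen path, -0.12 e. Then O9: the charge on O9 at the transition state of the methyl-bearing carbon at oxygen path, -0.33 e, is more negative than that at the transition state of the methyl-bearing carbon at carbon path, -0.30 e. The carbons of the old double bond show -0.17 e on C2 at the transition state of the methyl-bearing carbon at oxygen path and 0.09 e on C1. The same two carbons show -0.12 e on C2 at the transition state of the methyl-bearing carbon at carbon path and 0.03 e on C1.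

And the barriers from the method behind the geometries? The barrier in electronic energy above the separated molecules at B3LYP-D3(BJ)/def2-SVP in the gas phase on the methyl-bearing carbon at oxygen path, 4.8 kcal/mol, is lower than that on the methyl-bearing carbon at carbon path, 7.0 kcal/mol.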